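Which bonds have to be made and broken in `Fc1ccc([C:8]#[N+:7][O-:5])cc1.C[C:3](C=O)=[CH2:1]>>C[C@@:3]1(C=O)[C:8](c2ccc(F)cc2)=[N:7][O:5][CH2:1]1`, and how far does the barrier of this step depend on the calculation behind it?

As drawn, from left to right, this step is a 1,3-dipolar cycloaddition of a nitrile oxide to an alkene. Two bonds have to be made, C8-C3 and O5-C1, and none breaks outright. C8-N7 drops from a triple to a double bond, and C3-C1 drops to a single bond. O5-N7 is drawn as a single bond on both sides of the arrow.

Now take the partners one at a time. The nitrile oxide `[O-:5][N+:7]#[C:8]c1ccc(F)cc1` has a chain of three atoms, C8, N7 and O5, with a triple bond between C8 and N7. As drawn, N7 carries a formal positive charge and O5 a formal negative one. C8 also carries a benzene ring, and that ring has a fluorine atom para to C8. The other partner, `[CH2:1]=[C:3](C)C=O`, is methacrolein, and its carbon-carbon double bond joins C1 to C3. C1 is a methylene end with two hydrogens. C3 carries a methyl group and an aldehyde group, and both appear unchanged in the product.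

The ends pair off as drawn: C8 meets C3, the carbon with the two substituents, and O5 meets the methylene end C1. At the saddle point the reacting atoms C8, N7, O5, C1 and C3 form a ring of five atoms, and the aldehyde's carbonyl group is s-trans to the reacting C3-C1 double bond.

The product `C[C@:3]1(C=O)[CH2:1][O:5][N:7]=[C:8]1c1ccc(F)cc1` holds a new five-membered ring with its nitrogen and oxygen side by side. C3 now bears the methyl group, the aldehyde group, C8 and C1, and it is a stereocentre, drawn as one configuration. The formal charges are gone.

Electronic energies in the gas phase, barriers from the separated molecules; both levels on geometries from B3LYP-D3(BJ)/def2-SVP. This step's barrier is 7.9 kcal/mol at B3LYP-D3(BJ)/def2-SVP and 11.8 kcal/mol at ωB97M-V/def2-TZVP: it moves by +3.9 kcal/mol. Over 1,453 steps of the class, computed alike, that change has a median of +4.9 kcal/mol; its middle eight tenths run from +3.8 kcal/mol to +5.7 kcal/mol: this step lies inside that span. A next step of this class computed alike: its barrier at B3LYP-D3(BJ)/def2-SVP plus the class's median, give or take 1.1 kcal/mol, is what to expect at ωB97M-V/def2-TZVP: it held in eight of ten or more of these steps. Held against this step: the sum, 12.8 kcal/mol, lies 1.0 kcal/mol from the barrier at ωB97M-V/def2-TZVP, 11.8 kcal/mol: inside the allowance.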